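`C[CH2:7][C@@H:9](C(F)(F)F)[O:6][C:5](C)=[O:4]`

Here the bond to make is H7-O4 and the bonds to break are H7-C7 and C9-O6, as drawn in `C[CH2:7][C@@H:9](C(F)(F)F)[O:6][C:5](C)=[O:4]>>C/[CH:7]=[CH:9]\C(F)(F)F.C[C:5](=[O:6])[OH:4]`. What do you see on the carbon skeleton? C9 carries the trifluoromethyl group and O6 of the ester group, and its neighbour C7 holds H7. Now read across the arrow. C7-C9 rises to a double bond, O6-C5 rises to a double bond, and C5-O4 drops to a single bond. O4, the carbonyl oxygen of the ester group, ends up carrying H7, and the two products are `C/[CH:7]=[CH:9]\C(F)(F)F` and `C[C:5](=[O:6])[OH:4]`. As drawn, from left to right, this step is an ester pyrolysis (syn elimination of an acid from a carboxylic or carbonic ester). Which atoms take part in the ring? At the transition state the reacting atoms form a ring of six atoms: H7, O4, C5, O6, C9 and C7.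

Now the questions. How high is this saddle point? When somebody quotes you "the barrier", which number do they mean? Does that number move when you change the kind of energy, and in which direction?

You need a convention before any number: the level is ωB97M-V/def2-TZVP//B3LYP-D3(BJ)/def2-SVP in the gas phase and the energies are given in electronic energy, unless something else is named; a barrier is counted from the reactant at its lowest located minimum. On that footing, the calculation finds a barrier of 57.0 kcal/mol in electronic energy above the reactant at its lowest located minimum at ωB97M-V/def2-TZVP//B3LYP-D3(BJ)/def2-SVP in the gas phase.

What happens once you let the molecule keep its vibrational ground state? Zero-point energy brings you to a barrier of 52.4 kcal/mol in electronic energy with zero-point energy above the reactant at its lowest located minimum at ωB97M-V/def2-TZVP//B3LYP-D3(BJ)/def2-SVP in the gas phase. Going from electronic energy to electronic energy with zero-point energy at B3LYP-D3(BJ)/def2-SVP in the gas phase lowers the barrier, counted from the reactant at its lowest located minimum, by 4.6 kcal/mol.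

And enthalpy? The enthalpy of activation is the heat content of the saddle point minus that of the reactant, with the zero-point and thermal motion of each counted in. For this step you have a barrier of 52.4 kcal/mol in enthalpy above the reactant at its lowest located minimum at ωB97M-V/def2-TZVP//B3LYP-D3(BJ)/def2-SVP in the gas phase.

Next comes free energy, where the harmonic treatment gives a barrier of 52.5 kcal/mol in free energy (harmonic, 1 atm) above the reactant at its lowest located minimum at ωB97M-V/def2-TZVP//B3LYP-D3(BJ)/def2-SVP in the gas phase. What about the low modes? Treated after Grimme, they give a barrier of 52.6 kcal/mol in free energy (low modes after Grimme, 1 atm) above the reactant at its lowest located minimum at ωB97M-V/def2-TZVP//B3LYP-D3(BJ)/def2-SVP in the gas phase.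

The standard state is the last thing on our list. Moving the harmonic free energy to the other standard state leaves you with a barrier of 52.5 kcal/mol in free energy (harmonic, 1 M) above the reactant at its lowest located minimum at ωB97M-V/def2-TZVP//B3LYP-D3(BJ)/def2-SVP in the gas phase. With the low modes after Grimme, the same move gives a barrier of 52.6 kcal/mol in free energy (low modes after Grimme, 1 M) above the reactant at its lowest located minimum at ωB97M-V/def2-TZVP//B3LYP-D3(BJ)/def2-SVP in the gas phase.

Where does the step lead? The path carries a reaction energy of 12.8 kcal/mol in electronic energy between the minima at the two ends of the path at B3LYP-D3(BJ)/def2-SVP in the gas phase. The step ends with a reaction energy of 12.6 kcal/mol in electronic energy between the minima at the two ends of the path at ωB97M-V/def2-TZVP//B3LYP-D3(BJ)/def2-SVP in the gas phase.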